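A: In `CCC(=O)[C@H:9]([CH:6]=[CH2:7])[O:2][C:3](N(C)C)=[CH2:8]`, C9 carries the carbonyl group of the ketone, the vinyl group of C6 and C7, and the ether oxygen O2. O2 is bonded to C3, and C3 bears the dimethylamino group and the methylene end C8.

B: And the step as drawn?

A: `CCC(=O)[C@H:9]([CH:6]=[CH2:7])[O:2][C:3](N(C)C)=[CH2:8]>>CCC(=O)/[CH:9]=[CH:6]\[CH2:7][CH2:8][C:3](N(C)C)=[O:2]`

B: What changes?

A: C8-C7 forms and O2-C9 breaks. C3-O2 rises to a double bond, and C9-C6 rises to a double bond. C8-C3 drops to a single bond, and C6-C7 drops to a single bond. At the transition state the reacting atoms form a ring of six atoms, a boat, with the carbonyl group of the ketone s-cis to the developing C9-C6 double bond.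

A: The step drawn here, read from left to right, is a Claisen-type [3,3]-sigmatropic rearrangement of an allyl vinyl or allyl aryl ether, sulfide or amine.

B: What would one expect for the barrier from the structures alone?

A: The forecaster reasoned that the dimethylamino group would push electron density into the forming bond and lower the barrier. It reasoned that the ketone on C9 would help through conjugation with the developing double bond. The forecaster judged the boat, s-cis path to be the less favourable fold, and it expected that fold to add to the barrier.

B: And the energy of the whole step?

A: The forecaster reasoned that a weak ether carbon-oxygen bond and the C8-C3 double bond would be traded for a strong amide carbonyl and a carbon-carbon single bond. It expected a further gain from conjugation of the new alkene with the ketone. It expected the cis geometry to trim that gain.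

B: Then let us settle the convention.

A: Agreed: what follows is electronic energy at ωB97M-V/def2-TZVP on geometries from B3LYP-D3(BJ)/def2-SVP in the gas phase wherever nothing else is named, with each barrier counted from the reactant at its lowest located minimum. The calculation gives a 28.6 kcal/mol barrier in electronic energy above the reactant at its lowest located minimum at ωB97M-V/def2-TZVP//B3LYP-D3(BJ)/def2-SVP in the gas phase.

A: The blind forecast of 28.0 kcal/mol for the barrier in electronic energy above the reactant at its lowest located minimum at ωB97M-V/def2-TZVP//B3LYP-D3(BJ)/def2-SVP in the gas phase came out 0.6 kcal/mol too low, which counts as a hit.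

B: What is zero-point energy, in a sentence?

A: It is the vibrational energy that a molecule keeps even in its lowest vibrational state. Including it, the saddle point stands at a 27.5 kcal/mol barrier in electronic energy with zero-point energy above the reactant at its lowest located minimum at ωB97M-V/def2-TZVP//B3LYP-D3(BJ)/def2-SVP in the gas phase.

B: Enthalpy?

A: There we have a 27.1 kcal/mol barrier in enthalpy above the reactant at its lowest located minimum at ωB97M-V/def2-TZVP//B3LYP-D3(BJ)/def2-SVP in the gas phase.

B: Free energy?

A: The harmonic treatment yields a 28.3 kcal/mol barrier in free energy (harmonic, 1 atm) above the reactant at its lowest located minimum at ωB97M-V/def2-TZVP//B3LYP-D3(BJ)/def2-SVP in the gas phase. Treating the low modes after Grimme yields a 28.0 kcal/mol barrier in free energy (low modes after Grimme, 1 atm) above the reactant at its lowest located minimum at ωB97M-V/def2-TZVP//B3LYP-D3(BJ)/def2-SVP in the gas phase.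

B: And the standard state?

A: Changing it, the harmonic treatment has a 28.3 kcal/mol barrier in free energy (harmonic, 1 M) above the reactant at its lowest located minimum at ωB97M-V/def2-TZVP//B3LYP-D3(BJ)/def2-SVP in the gas phase. The Grimme treatment has a 28.0 kcal/mol barrier in free energy (low modes after Grimme, 1 M) above the reactant at its lowest located minimum at ωB97M-V/def2-TZVP//B3LYP-D3(BJ)/def2-SVP in the gas phase.

B: The path also has a minimum at its reactant end. What about that as the zero?

A: That is a starting point of its own, with a 25.8 kcal/mol barrier in electronic energy above the minimum at the reactant end of the path at ωB97M-V/def2-TZVP//B3LYP-D3(BJ)/def2-SVP in the gas phase.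

B: Where does the step lead?

A: The geometry level alone has a reaction energy in electronic energy between the minima at the two ends of the path at B3LYP-D3(BJ)/def2-SVP in the gas phase that comes to -36.4 kcal/mol. The path ends with a reaction energy in electronic energy between the minima at the two ends of the path at ωB97M-V/def2-TZVP//B3LYP-D3(BJ)/def2-SVP in the gas phase that comes to -34.2 kcal/mol. The two sides show a reaction energy in electronic energy between the separate, relaxed molecules of the two sides at ωB97M-V/def2-TZVP//B3LYP-D3(BJ)/def2-SVP in the gas phase that comes to -34.7 kcal/mol.

A: The blind forecast of -22.0 kcal/mol for the reaction energy in electronic energy between the separate, relaxed molecules of the two sides at ωB97M-V/def2-TZVP//B3LYP-D3(BJ)/def2-SVP in the gas phase came out 12.7 kcal/mol too high.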